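`O=C1CC[N+:3](=[CH2:8])[N-:2]1.C[C:6]#[C:5]C1CCC1`

We have two bonds to make at this board, C8-C6 and N2-C5, and the drawing shows nothing that breaks outright. Let us write the whole reaction out as drawn: `O=C1CC[N+:3](=[CH2:8])[N-:2]1.C[C:6]#[C:5]C1CCC1>>C[C:6]1=[C:5](C2CCC2)[N:2]2C(=O)CC[N:3]2[CH2:8]1`. As drawn, from left to right, this step is a 1,3-dipolar cycloaddition of an azomethine imine to an alkyne.

The partner on the left, `[CH2:8]=[N+:3]1CCC(=O)[N-:2]1`, is built on a five-membered ring that holds a carbonyl group. Inside that ring N3 carries the formal positive charge and N2 the formal negative charge, the two nitrogens are bonded to each other, and N2 is also bonded to the carbonyl carbon. Outside the ring stands C8, a methylene end joined to N3 by a double bond. The second partner, `C[C:6]#[C:5]C1CCC1`, is an internal alkyne: C6 carries a methyl group and C5 carries a cyclobutyl group. The labels pair C8 with C6 and N2 with C5, so the methyl-bearing carbon of the alkyne ends up on the methylene carbon and the cyclobutyl-bearing carbon ends up on the negatively charged nitrogen. Across the arrow C8-N3 drops to a single bond, and C6-C5, triple on the left, is drawn double on the right. The product, `CC1=C(C2CCC2)N2C(=O)CCN2C1`, holds two five-membered rings that share a nitrogen-nitrogen bond.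

Those are the structures, and now we walk from the reactant end toward the product end. What follows is electronic energy at B3LYP-D3(BJ)/def2-SVP in the gas phase, with each barrier counted from the complex of the two partners, wherever nothing else is named. Charges are IAO charges and bond orders are Wiberg bond orders in the IAO basis.

Where along the stretch does the transition state lie? 33% of the stretch of the path in which the bonds change lies before the transition state. We keep our eyes on C8 and C6, and on N2 and C5: at 33% of the stretch of the path in which the bonds change, the electronic energy at B3LYP-D3(BJ)/def2-SVP in the gas phase is 15.2 kcal/mol above the complex of the two partners, with C8-C6 at 2.13 Å (bond order 0.36), N2-C5 at 2.39 Å (0.22).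

Is that transition state early or late? Early or late is judged here by the bond orders: on average the two forming bonds have come 28% of their way at the transition state (early under 40%, late over 60%), which makes it early; the place on the way, in per cent of the stretch, is a second measure.

How high is the climb to it? The calculation finds a barrier that comes to 15.2 kcal/mol above the complex of the two partners, in electronic energy at B3LYP-D3(BJ)/def2-SVP in the gas phase. Beside it stands a barrier that comes to 18.2 kcal/mol above the complex of the two partners, in electronic energy at ωB97M-V/def2-TZVP//B3LYP-D3(BJ)/def2-SVP in the gas phase.

Do C8-C6 and N2-C5 change together or one after the other? Along the path C8-C6 changes before N2-C5. C8-C6 is half changed at 41% of the stretch of the path in which the bonds change, and N2-C5 is half changed at 62% of that stretch. The path has a single stage.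

Next we look again at C8-C6 and N2-C5: at 77% of the stretch of the path in which the bonds change, the electronic energy at B3LYP-D3(BJ)/def2-SVP in the gas phase is 11.6 kcal/mol below the complex of the two partners, with C8-C6 at 1.56 Å (bond order 0.93), N2-C5 at 1.86 Å (0.71). At 77% of that stretch the path is not yet at its end: the energy there lies 36.5 kcal/mol above the minimum at the product end of the path. For the whole step we have a reaction energy that comes to -48.1 kcal/mol between the minima at the two ends of the path, in electronic energy at B3LYP-D3(BJ)/def2-SVP in the gas phase.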